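Start with the groups on the reacting atoms in `COC(=O)[C:9]#[N+:3][N-:8]C.Cl[C:6]#[CH:1]>>COC(=O)[c:9]1[n:3][n:8](C)[c:6](Cl)[cH:1]1`. The step drawn here, read from left to right, is a 1,3-dipolar cycloaddition of a nitrile imine to an alkyne.

In the nitrile imine, C9 carries a methyl ester group through its carbonyl carbon and is joined to N3 by a triple bond. N3 bears the formal positive charge and is bonded to N8. N8 bears the formal negative charge and a methyl group. The ester group therefore sits on one end of this three-atom unit and the methyl group on the other, while the middle atom, N3, carries no substituent at all. The alkyne has two different ends: C6 carries a chlorine atom, C1 carries a hydrogen atom, and a triple bond joins them. Neither molecule holds a ring as drawn.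

Two bonds form, each between an end of the three-atom unit and an end of the alkyne. C9-C1 forms between the ester-bearing carbon and the hydrogen-bearing carbon. N8-C6 forms between the methyl-bearing nitrogen and the chlorine-bearing carbon. No bond breaks. C9-N3 and C1-C6 are triple bonds on the left of the drawing, and neither is triple in the drawn product. N3 and N8 remain bonded to each other. At the transition state, the reacting atoms C9, N3, N8, C6 and C1 form a ring of five atoms.

The product has a new five-membered ring with its two nitrogens side by side, and the formal charges are gone. N8 bears the methyl group and C6 the chlorine, on neighbouring ring atoms; C9 bears the ester group, and C1 keeps its hydrogen.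

B3LYP-D3(BJ)/def2-SVP, gas phase, for energies, geometries and harmonic frequencies alike; in this class two molecules meet at the saddle point, and both barriers count from the separated molecules. The energy that vibrations keep at absolute zero, the zero-point energy, differs between starting point and saddle point: that difference is added. This reaction's barrier: 3.9 kcal/mol in electronic energy, 4.4 kcal/mol with zero-point energy; the correction is +0.5 kcal/mol. 108 reactions counted for the class: a median correction of +0.8 kcal/mol, four in five between +0.5 kcal/mol and +1.1 kcal/mol. For a further reaction of the class: its electronic barrier plus 0.8 kcal/mol, margin 0.3 kcal/mol: enough in at least four of five counted reactions. This reaction's own sum, 4.7 kcal/mol, misses the computed 4.4 kcal/mol by 0.3 kcal/mol: inside the margin.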